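In `O=[N+]([O-])c1cccc([C:8]2=[C:5](Cl)[C@H:2]3CC[C@@H:1]2[C:9]3=[O:3])c1>>[O+:3]#[C-:9].O=[N+]([O-])c1cccc([C:8]2=[CH:1]CC[CH:2]=[C:5]2Cl)c1`, which bonds have to be made and broken, and what are the molecules on each side?

Two bonds have to break, C2-C9 and C1-C9. The step drawn here, read from left to right, is a cheletropic loss of carbon monoxide from a cyclic ketone to a diene.

The ketone on the left, `[O:3]=[C:9]1[C@H:1]2CC[C@@H:2]1[C:5](Cl)=[C:8]2c1cccc([N+](=O)[O-])c1`, is a bridged bicycle. C9 carries O3 as its carbonyl oxygen and forms a one-carbon bridge between C1 and C2. A second bridge between these two atoms runs through two methylene groups, and the third is the pair C5 and C8, drawn with a double bond between them. C1 is joined to C8, and C2 is joined to C5. C5 bears a chlorine atom, C8 bears a meta-nitrophenyl group, and C1 and C2 each bear one hydrogen. C1 and C2 are stereocentres as drawn in the ketone, and the diene has none.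

Two molecules stand on the right. One is carbon monoxide, `[C-:9]#[O+:3]`, made of C9 and O3, with a formal negative charge on C9 and a formal positive charge on O3. The link C9-O3 is drawn double in the ketone and triple here. The other is the diene `O=[N+]([O-])c1cccc([C:8]2=[CH:1]CC[CH:2]=[C:5]2Cl)c1`, a six-membered carbocycle. The drawing has no new bond between atoms that were unbonded in the ketone. C2-C5 rises to a double bond, C8-C1 rises to a double bond, and C5-C8 drops to a single bond. In the diene, C1 and C2 are the ends, and C5 and C8 are the inner carbons.

A reaction energy is the difference between the separate, relaxed molecules of the two sides; the comparison is of electronic energies in the gas phase; both levels are run on one set of geometries, from B3LYP-D3(BJ)/def2-SVP. The reaction energy of this step is 6.7 kcal/mol at M06-2X/def2-TZVP, 8.8 kcal/mol at ωB97M-V/def2-TZVP; that is a shift of +2.1 kcal/mol. Among the 454 steps counted for this class, the same change of level shifts the reaction energy by +1.8 kcal/mol in the median, by +1.0 kcal/mol to +2.6 kcal/mol in eight of ten; this step is among those counted and lies inside that span. As to a further step of the class, the estimate of the reaction energy at ωB97M-V/def2-TZVP is the value at M06-2X/def2-TZVP plus 1.8 kcal/mol, with a margin of 0.8 kcal/mol, that span's farthest reach from its median; the margin tells how well the one level can stand in for the other in this class, not how accurate either is. For this step the rule yields 6.7 kcal/mol plus 1.8 kcal/mol, that is 8.5 kcal/mol, against 8.8 kcal/mol at ωB97M-V/def2-TZVP; 0.3 kcal/mol apart, inside the margin.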